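Notes to self on this step: `CCC(=O)c1cc[c:6]([N:7]=[N+:3]=[N-:5])[n:4]c1>>CCC(=O)c1cc[c:6]2[n:7][n:3][n:5][n:4]2c1`.

The forecaster reasoned straight away that the ring nitrogen N4 would use its lone pair to attack the terminal azide nitrogen N5.

The step drawn here, read from left to right, is an azide-tetrazole ring closure.

Reading the drawing: the azide chain N7, N3, N5 hangs on C6, and C6 is bonded to the ring nitrogen N4. The one new bond is N4-N5, and nothing is drawn as breaking. The product has a five-membered ring fused to the six-membered ring, and a propanoyl group stays on the six-membered ring throughout.

The forecaster thought that two things would govern the barrier. The forecaster assumed that turning the azide so that N5 points toward N4 would cost little. The forecaster judged that bending the linear azide at N3 would be the main cost. N5 would also have to accept electron density from N4. The forecaster reasoned that the propanoyl group would pull density away from N4 and make it a poorer nucleophile. That deactivation should raise the barrier somewhat, and the forecaster expected a value near the upper end of its range.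

The forecaster pictured N4 and N5 at an intermediate separation at the saddle point, with the azide partly bent. That separation should lie between the gap in the open azide and the finished bond of the product. The forecaster concluded that the transition state would sit roughly midway in geometry and in electronic reorganization, and that it would be central.

Now the calculation. The level is ωB97M-V/def2-TZVP//B3LYP-D3(BJ)/def2-SVP in the gas phase and the energies are given in electronic energy, unless something else is named; a barrier is counted from the reactant at its lowest located minimum.

For the ring closure the calculation gives a barrier in electronic energy above the reactant at its lowest located minimum at ωB97M-V/def2-TZVP//B3LYP-D3(BJ)/def2-SVP in the gas phase that comes to 20.3 kcal/mol. The blind forecast of 25.0 kcal/mol for the barrier in electronic energy above the reactant at its lowest located minimum at ωB97M-V/def2-TZVP//B3LYP-D3(BJ)/def2-SVP in the gas phase lies 4.7 kcal/mol over the calculated value.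

The balance of the step comes to a -3.4 kcal/mol reaction energy in electronic energy between the separate, relaxed molecules of the two sides at ωB97M-V/def2-TZVP//B3LYP-D3(BJ)/def2-SVP in the gas phase.

The saddle point carries a single imaginary frequency of 260i cm-1. Its optimised geometry has an N4-N5 distance of 1.98 Å at the transition state. The forecast of 2.00 Å for N4-N5 is 0.02 Å longer than the calculated value and counts as a hit. The path ends at an N4-N5 distance of 1.36 Å at the product end of the path.

Next the electrons: the charges are IAO charges and the bond orders are of Wiberg's kind, in the IAO basis, at B3LYP-D3(BJ)/def2-SVP. Bond by bond, the saddle point has a bond order of 0.45 for N4-N5 at the transition state, a bond order of 1.21 for C6-N7 and a bond order of 2.11 for N3-N5. N4-N5 has made 37% of its change in bond order.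

The ring nitrogen appears as N4 with a charge of -0.32 e at the reactant end of the path and N4 with a charge of -0.18 e at the transition state. The azide end appears as N5 with a charge of -0.12 e at the reactant end of the path and N5 with a charge of -0.06 e at the transition state.

Along the path the bonds change in one stage.

As to the look of the transition state, the blind forecast that the transition state would be central does not hold: this is an early transition state.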